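`COCC[N+:7]([B-:6](F)(F)[CH2:4][CH:5]=[CH2:2])=[CH2:9]>>COCC[N:7]([B:6](F)F)[CH2:9][CH2:2][CH:5]=[CH2:4]`

`F[B-:6](F)([CH2:4][CH:5]=[CH2:2])[N+:7](Cc1ccco1)=[CH2:9]>>F[B:6](F)[N:7](Cc1ccco1)[CH2:9][CH2:2][CH:5]=[CH2:4]`

The pair shown is made of two reactions of a single class: each time, from left to right as drawn, a transfer of the allyl group from boron to the imine carbon within the adduct of an allylborane with an imine, over a ring of six, giving an aminoborane.

The methoxymethyl member and the 2-furyl member differ in one group: where the methoxymethyl member has a methoxymethyl group, the 2-furyl member has a 2-furyl group. On the left-hand side of each reaction stands a single molecule. B6 carries two fluorines and the allyl chain C4, C5, C2, and it is bonded to N7, which is joined by a double bond to the methylene carbon C9. B6 bears a formal negative charge and N7 a formal positive one. On the right-hand side stands a single uncharged aminoborane, with a chain of four carbons on N7 that runs C9, C2, C5, C4 and ends in a terminal double bond. In both reactions, C2-C9 is the new bond and C4-B6 is lost. N7-C9 drops to a single bond, C2-C5 drops to a single bond, and C5-C4 rises to a double bond. The changed group has one place on both sides of each reaction: it hangs from a methylene carbon bonded to N7. One carbon stands between the group and N7, so the group sits further off, neither on an atom whose bonds change nor next to one.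

One definition serves both members: right-hand side less left-hand side, taken between the reactant and the product, each at its lowest located minimum; the same structures, those optimised at B3LYP-D3(BJ)/def2-SVP, are used at both levels; two reaction energies within 1.0 kcal/mol of each other are too close to call; otherwise the more negative one is named as the lower; only the level changes; the reaction energies stay electronic and in the gas phase.

At B3LYP/def2-SVP the methoxymethyl member shows a reaction energy of -24.9 kcal/mol, the 2-furyl member one of -26.3 kcal/mol; the 2-furyl member's reaction energy is the lower of the two, by 1.4 kcal/mol.

At B3LYP-D3(BJ)/def2-SVP the reaction energy of the methoxymethyl member is -24.8 kcal/mol and that of the 2-furyl member -25.4 kcal/mol; neither is named as the lower, since 0.6 kcal/mol is too close to call.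

On paper, the 2-furyl member's reaction forwards and the methoxymethyl member's backwards add up to an exchange, whose energy is the 2-furyl member's reaction energy less the methoxymethyl member's.

The methoxymethyl member's reaction energy shifts by +0.1 kcal/mol between B3LYP/def2-SVP and B3LYP-D3(BJ)/def2-SVP; the 2-furyl member's shifts by +0.9 kcal/mol; the difference reads -1.4 kcal/mol at B3LYP/def2-SVP and -0.6 kcal/mol at B3LYP-D3(BJ)/def2-SVP and so changes by 0.8 kcal/mol.

Within the class (182 counted pairs from 134 reactions), one reaction energy shifts by 0.6 kcal/mol and a pair's difference by 0.6 kcal/mol (median sizes); in eight pairs out of ten the difference changes by 1.5 kcal/mol at most; for the 123 pairs that can be ranked at B3LYP/def2-SVP, the ranking at B3LYP-D3(BJ)/def2-SVP is the same in 85, reversed in 3 and too close to call in 35; this pair is one of the pairs counted for the class.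

On a further pair from this class, the difference at B3LYP/def2-SVP is kept as the estimate at B3LYP-D3(BJ)/def2-SVP, with 1.5 kcal/mol either way covering eight cases out of ten; the ranking is kept in 85 of 123 ranked pairs; single reaction energies are shifted no more than differences in this class: 0.6 kcal/mol against 0.6 kcal/mol in the median; what is measured is the change of level, not the error of either level.

For this pair the rule is off by 0.8 kcal/mol, a miss within the 1.5 kcal/mol that covers eight pairs in ten; and a ranking is possible at B3LYP/def2-SVP (the 2-furyl member lower) but not at B3LYP-D3(BJ)/def2-SVP.

How often such an estimate holds was counted on some computed cases of the class; for further cases it may hold less often.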